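The structures of this step already say which groups sit at the reacting atoms: `O=[N+]([O-])c1cccc([N:9]=[N+:3]=[N-:5])c1.NC(=O)[CH:7]=[CH2:2]>>NC(=O)[C@@H:7]1[N:5]=[N:3][N:9](c2cccc([N+](=O)[O-])c2)[CH2:2]1`. In the azide, N9 carries the aryl ring, and that ring bears a nitro group at the meta position. N3 is the central nitrogen, drawn with a formal positive charge, and N5 is the terminal nitrogen, drawn with a formal negative charge. In the alkene, C7 carries the amide group, and C2 is the methylene end, with two hydrogens and no substituent.

Two bonds form. N9-C2 joins the aryl-bearing nitrogen to the methylene end, and N5-C7 joins the terminal nitrogen to the amide-bearing carbon. As drawn, C2-C7 drops to a single bond and N9-N3 drops to a single bond. The product has a ring of five atoms, with three nitrogens in a row and two carbons; C7 keeps the amide group and N9 keeps the aryl ring. As drawn, from left to right, this step is a 1,3-dipolar cycloaddition of an azide to an alkene.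

For the energies below, barriers are counted from the complex of the two partners; unless something else is named they are given in electronic energy, in the gas phase, at B3LYP-D3(BJ)/def2-SVP. For the bonds, by bond order is meant the Wiberg bond order in the IAO basis, by charge the IAO charge. The distances to look at along the path are those between N9 and C2 and between N5 and C7. 1% into the stretch of the path in which the bonds change, the electronic energy at B3LYP-D3(BJ)/def2-SVP in the gas phase stands at 9.7 kcal/mol above the complex of the two partners; N9-C2 is 2.50 Å long (bond order 0.07), N5-C7 is 2.72 Å long (0.04).

Both new bonds belong to one ring, and what has to be located is the transition state. Where on the path does it lie? The transition state comes at 45% of the stretch of the path in which the bonds change. In the optimised structure the reacting atoms form a ring of five atoms, and the amide group is s-cis, with its oxygen on the same side of its bond to C7 as the double bond C2-C7. How far have the bond changes come at this transition state? Judged by how far the bond changes have come at the transition state, 34% on average (under 40% early, over 60% late), the transition state is early; the per cent of the stretch says where it lies on the way, which is another measure.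

How high does it stand above the complex of the two partners? The calculation gives a barrier of 18.4 kcal/mol in electronic energy above the complex of the two partners at B3LYP-D3(BJ)/def2-SVP in the gas phase. Beside it stands a barrier of 22.5 kcal/mol in electronic energy above the complex of the two partners at ωB97M-V/def2-TZVP//B3LYP-D3(BJ)/def2-SVP in the gas phase.

N9, C2, N5 and C7 are the atoms to look at again. 45% into the stretch of the path in which the bonds change, the electronic energy at B3LYP-D3(BJ)/def2-SVP in the gas phase stands at 18.4 kcal/mol above the complex of the two partners; N9-C2 is 2.10 Å long (bond order 0.35), N5-C7 is 2.20 Å long (0.33). The point at 45% of that stretch is not the path's end: its energy stands 41.8 kcal/mol above the minimum at the product end of the path. The step has a -23.4 kcal/mol reaction energy in electronic energy between the minima at the two ends of the path at B3LYP-D3(BJ)/def2-SVP in the gas phase.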